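Bonds to track in `N#CC[C@H:7]1[CH:4]=[CH:6][CH2:1][S:2]1(=O)=O>>N#CC/[CH:7]=[CH:4]\[CH:6]=[CH2:1].O=[S:2]=O`: C7-S2 breaks, C1-S2 breaks, C7-C4 rises to a double bond, C6-C1 rises to a double bond, C4-C6 drops to a single bond. As drawn, from left to right, this step is a cheletropic loss of sulfur dioxide from a 3-sulfolene to a diene.

Start with the reactant, `N#CC[C@H:7]1[CH:4]=[CH:6][CH2:1][S:2]1(=O)=O`. It holds one ring of five atoms: going round, S2, C1, C6, C4 and C7, with S2 bonded to both C1 and C7. S2 is the sulfur of a sulfone: besides its two ring bonds it carries two oxygens, each drawn with a double bond. C1 is a ring methylene, bearing two hydrogens. C6 and C4 are the two alkene carbons of the ring, each bearing one hydrogen, and the ring double bond lies between them. C7 is the substituted ring carbon: it bears one hydrogen and a cyanomethyl group, a methylene joined to a cyano group, and it is the one stereocentre of the molecule, drawn with a defined configuration. So of the two carbons bonded to sulfur, C7 carries the side chain and C1 carries none. The cyano group and its methylene stand outside the set of changing bonds, and they are drawn the same on both sides of the arrow.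

Two molecules come out. The open chain `N#CC/[CH:7]=[CH:4]\[CH:6]=[CH2:1]` carries new double bonds at C7-C4 and C6-C1. C1 now ends the chain as a terminal methylene, C7 keeps its hydrogen and side chain, with the side chain drawn cis to C6 across the new double bond, and the stereocentre is gone. S2 leaves as sulfur dioxide, `O=[S:2]=O`, bearing its two oxygens.

The geometries come from B3LYP-D3(BJ)/def2-SVP; the barriers, electronic energies in the gas phase, count from the reactant at its lowest located minimum. The barrier of this step: 24.3 kcal/mol at B3LYP/def2-SVP; 25.0 kcal/mol at B3LYP-D3(BJ)/def2-SVP; the move, +0.7 kcal/mol. Of its class 477 steps are computed alike: for them that move has a median of 0.0 kcal/mol, and eight of ten lie between -1.0 kcal/mol and +1.1 kcal/mol: this step lies inside that span. Between B3LYP/def2-SVP and B3LYP-D3(BJ)/def2-SVP the class's median move is small, 0.0 kcal/mol: on a next step of this class computed alike it is the allowance that counts: 1.1 kcal/mol around the barrier at B3LYP/def2-SVP with the median added, as in eight of ten or more of these steps. Held against this step: the sum, 24.3 kcal/mol, lies 0.7 kcal/mol from the barrier at B3LYP-D3(BJ)/def2-SVP, 25.0 kcal/mol: inside the allowance. On the same geometries the more reliable ωB97M-V/def2-TZVP gives this step a barrier of 40.0 kcal/mol.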